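Here is my step, `C[CH2:7]CC(O)(O)[C:5](N)=[O:3]>>C[CH:7]1CC(O)(O)[C:5]1(N)[OH:3]`: what does its barrier come to in two kinds of calculation, and what do I allow for on a next step of its class?

Start with the bonds: C7-C5 and O3-H7 have to form, C7-H7 has to break, and C5-O3 drops to a single bond. A class means here the same pattern of bonds that form, break or change their order, between the same elements; its members are steps of two public data sets, computed anew. For this step, the two bonds that form join carbon to carbon and oxygen to hydrogen, the one that breaks joins carbon to hydrogen, and the one that changes its order joins carbon to oxygen.

Now read the reactant along its chain. It is a neutral primary amide with an open chain of five carbons. At one end stands C5, the amide carbon, which bears an amino group and is double-bonded to O3. The carbon next to C5 carries two hydroxyl groups. Then comes an unlabelled methylene group, and then C7, a second methylene group, which carries H7, a further hydrogen and the methyl group that ends the chain. C5 and C7 stand three bonds apart, with two carbons between them. The step needs no partner: H7 is bonded to C7 in the reactant and to O3 in the product, and both structures hold the same atoms.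

At the saddle point, the reacting atoms C7, H7, O3 and C5 form a ring of four atoms.

The product holds a new four-membered carbon ring, closed by C7-C5. C5 now bears the amino group and a hydroxyl group made of O3 and the former H7, and C7 bears the methyl group and one hydrogen.

Geometries from B3LYP-D3(BJ)/def2-SVP; on them electronic energies in the gas phase, barriers from the minimum at the reactant end of the path. This step's barrier reads 88.6 kcal/mol at M06-2X/def2-TZVP and 87.7 kcal/mol at ωB97M-V/def2-TZVP, a move by -0.9 kcal/mol. The 95 steps of its class computed alike show -0.4 kcal/mol in the median for that change, eight of ten between -1.8 kcal/mol and +0.6 kcal/mol: this step lies inside that span. A small median move, -0.4 kcal/mol: what counts on a next step of this class computed alike is the allowance, 1.4 kcal/mol around the barrier at M06-2X/def2-TZVP with the median added: it held in eight of ten or more of these steps. For this step too the sum came within the allowance: 88.2 kcal/mol, 0.5 kcal/mol from its barrier at ωB97M-V/def2-TZVP; taken as it is, the barrier at M06-2X/def2-TZVP misses that at ωB97M-V/def2-TZVP by 0.9 kcal/mol; this step is itself among the 95 steps counted.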